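Before anything is said of the bonds in `COC(=O)[CH:4]=[N+:3]=[N-:8].CC[C:7](C)=[S:1]>>CC[C@:7]1(C)[N:8]=[N:3][C@@H:4](C(=O)OC)[S:1]1`, where do the frontier orbitals of the two molecules lie? Partner A is `COC(=O)[CH:4]=[N+:3]=[N-:8]`, which bears N3, C4 and N8, and partner B is `CC[C:7](C)=[S:1]`, which bears S1 and C7. Energies are given in electronic energy at ωB97M-V/def2-TZVP//B3LYP-D3(BJ)/def2-SVP in the gas phase, unless something else is named, and a barrier is counted from the complex of the two partners. The calculation places the HOMO of partner A at -6.8 eV at B3LYP-D3(BJ)/def2-SVP and the LUMO of partner A at -2.0 eV at B3LYP-D3(BJ)/def2-SVP. Beside them stand the HOMO of partner B at -5.8 eV at B3LYP-D3(BJ)/def2-SVP and the LUMO of partner B at -1.9 eV at B3LYP-D3(BJ)/def2-SVP. Which pairing of a filled with an empty orbital is the closer one? The gap from the HOMO of partner B to the LUMO of partner A at B3LYP-D3(BJ)/def2-SVP, 3.8 eV, is smaller than the gap from the HOMO of partner A to the LUMO of partner B at B3LYP-D3(BJ)/def2-SVP, 4.9 eV. Does charge then flow along that pairing? That has to be checked at the saddle point, and the structures come before it.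

As drawn, from left to right, this step is a 1,3-dipolar cycloaddition of a diazo compound to a thiocarbonyl group. C4 carries the ester group and one hydrogen, and C7 carries a methyl and an ethyl group. C4-S1 and N8-C7 form, and a ring of five atoms closes: C4, N3, N8, C7 and S1. C4-N3 drops to a single bond and S1-C7 drops to a single bond. Two questions stay open. How far has each new bond come at the saddle point, and which of the two has come further?

Charges are IAO charges and bond orders are Wiberg bond orders in the IAO basis, at B3LYP-D3(BJ)/def2-SVP. The optimised saddle point has lengths of 2.45 Å for C4-S1 and 2.15 Å for N8-C7 at the transition state. The ring of the product has C4-S1 measuring 1.83 Å at the product end of the path and N8-C7 measuring 1.48 Å. Distances alone leave the progress of each bond open, and here the bond orders help: C4-S1 has made 35% of its change in bond order at the transition state, and N8-C7 has made 35% of its change in bond order. Which one is in front? At the transition state, N8-C7 and C4-S1 are about equally far along. Does that hold along the whole path? Along the path C4-S1 and N8-C7 change together. How many stages are there? The path runs in one stage. And where does the saddle point lie between reactant and product? This is an early transition state.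

What remains of the old bonding there? The same structure carries a C4-N3 bond order of 1.29 at the transition state, an S1-C7 bond order of 1.48 and an N3-N8 bond order of 2.27.

Now the flow of charge left open above. Partner A has given up 0.10 e of charge at the transition state, and partner B has taken up 0.10 e of charge at the transition state.

What does it cost to bend each molecule into shape? The electronic distortion energy of partner B at B3LYP-D3(BJ)/def2-SVP in the gas phase, 5.9 kcal/mol, is smaller than that of partner A, 18.5 kcal/mol. How does that cost stand against the attraction between the bent molecules? The 18.5 kcal/mol of electronic energy to distort partner A, the 5.9 kcal/mol of electronic energy to distort partner B and the electronic interaction energy of -19.1 kcal/mol between them add up to the barrier of 5.3 kcal/mol in electronic energy above the separated molecules at B3LYP-D3(BJ)/def2-SVP in the gas phase.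

Only now comes the height of the step from the complex. The calculation arrives at a barrier of 16.7 kcal/mol in electronic energy above the complex of the two partners at ωB97M-V/def2-TZVP//B3LYP-D3(BJ)/def2-SVP in the gas phase. Where does the step end? It closes with a reaction energy in electronic energy between the minima at the two ends of the path at ωB97M-V/def2-TZVP//B3LYP-D3(BJ)/def2-SVP in the gas phase that comes to -21.8 kcal/mol.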